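The bond that has to break in `CCOC(=O)[C@H:1]1[CH2:5][CH:4]=[N:6]1>>CCOC(=O)/[CH:1]=[N:6]\[CH:4]=[CH2:5]` is C5-C1. C5-C4 rises to a double bond, N6-C1 rises to a double bond, and C4-N6 drops to a single bond.

Let us see what sits on these atoms. The ester group stands on C1, beside one hydrogen. C5 is a methylene, C4 carries one hydrogen and N6 carries none. The drawn ring has four atoms. The step drawn here, read from left to right, is a four-electron ring opening of a 1-azetine.

We can put our questions on the board. How long is C5-C1 at the saddle point? Do all these bonds change in a single stage, or does the path divide? Does charge gather at either end of the breaking bond? How high is the climb, and where does the step end?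

We begin with the breaking bond. Along the path we meet C5-C1 measuring 1.56 Å at the reactant end of the path, and then C5-C1 measuring 2.13 Å at the transition state. At the transition state the ester carbonyl group is s-cis to the forming N6-C1 double bond.

To compare the bonds we need a convention: the bond orders are of Wiberg's kind, in the IAO basis and the charges are IAO charges, at B3LYP-D3(BJ)/def2-SVP. At the saddle point we read a bond order of 0.54 for C5-C1 at the transition state and a bond order of 1.33 for C5-C4. The remaining pair shows a bond order of 1.34 for N6-C1 and a bond order of 1.59 for C4-N6. In the calculation, C5-C1 stands at 47% of its change in bond order, and the transition state is central. Along the path the bonds change in one stage.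

Now for the two ends of the breaking bond. On the methylene side we find a charge of -0.29 e on C5 at the reactant end of the path, next to a charge of -0.30 e on C5 at the transition state. On the ester side we find a charge of -0.04 e on C1 at the reactant end of the path, next to a charge of -0.01 e on C1 at the transition state.

That leaves the height of the climb, and here we need to fix our terms: what follows is electronic energy at ωB97X-D/def2-SVP on geometries from B3LYP-D3(BJ)/def2-SVP in the gas phase wherever nothing else is named, with each barrier counted from the reactant at its lowest located minimum. How much does the height depend on the functional and the basis set? Keeping the structures of the saddle point and of the minima on both sides as B3LYP-D3(BJ)/def2-SVP gave them, the barrier in electronic energy above the reactant at its lowest located minimum in the gas phase is 31.2 kcal/mol at B3LYP-D3(BJ)/def2-SVP, 34.8 kcal/mol at M06-2X/6-311+G(d,p), 34.7 kcal/mol at M06-2X/def2-TZVP, 36.3 kcal/mol at ωB97X-D/6-311+G(d,p) and 36.8 kcal/mol at ωB97X-D/def2-SVP.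

Does a surrounding medium move it? Going from the gas phase to the SMD (solvation model based on density) continuum model of acetonitrile at B3LYP-D3(BJ)/def2-SVP, in electronic energy, moves the barrier, counted from the reactant at its lowest located minimum, by 0.8 kcal/mol, which counts as about the same.

Where does the step end? The two sides are separated by a reaction energy of -1.4 kcal/mol in electronic energy between the separate, relaxed molecules of the two sides at ωB97X-D/def2-SVP//B3LYP-D3(BJ)/def2-SVP in the gas phase.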